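You have one molecule in front of you; read off which groups sit at its reacting atoms in `C/[C:1](N)=[N:9]/[C:6](C)(C)[N:5](C)C>>C[C:1](N)([N:9]=[C:6](C)C)[N:5](C)C`. This step is classed by the bonds that change in it: a carbon-nitrogen bond forms, a carbon-nitrogen bond breaks, a carbon-nitrogen single bond becomes a double bond and a carbon-nitrogen double bond becomes a single bond; the other members are steps that start from one molecule, taken from a public data set and computed anew, that share this pattern. For the class it counts which bonds change and which of them share an atom, nothing else in the molecule; no member has more than 10 non-hydrogen atoms.

What does C1 carry in the reactant? It carries a methyl group and an amino group, and it has a double bond to N9. What else is N9 bonded to? Only C6, through a single bond, and N9 bears no hydrogen. Now look at C6, a carbon with four neighbours as drawn: N9, two methyl groups and N5. And N5? It bears two methyl groups of its own, and with them it is a dimethylamino group on C6. C1 has three neighbours as drawn. Counting all the heavy atoms, the reactant has seven carbons and three nitrogens, and the product is an isomer of it.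

Which bonds change? The dimethylamino group changes carbon: the C6-N5 bond breaks and the new N5-C1 bond forms. C1-N9 drops to a single bond, and C6-N9 rises to a double bond. Which atoms make up the ring at the saddle point? C1, N9, C6 and N5, a ring of four atoms. What is new in the product? C1 now bears the dimethylamino group beside its methyl and amino groups, and C6, with its two methyl groups, is double-bonded to N9.

In this class one molecule passes through the saddle point; level, geometries and harmonic frequencies: B3LYP-D3(BJ)/def2-SVP, gas phase; both barriers count from the minimum at the reactant end of the path. A barrier with zero-point energy is the electronic barrier plus the change in the energy that vibrations retain at absolute zero. This step's barrier: 61.0 kcal/mol in electronic energy, 59.4 kcal/mol with zero-point energy; the correction is -1.6 kcal/mol. -1.6 kcal/mol is the median correction over 99 of the class's steps, and -2.5 kcal/mol to -0.8 kcal/mol holds four in five of them; the step told here lies inside that range. To estimate a further step of this class, take 1.6 kcal/mol off its electronic barrier and expect to be within 0.9 kcal/mol, as for at least four in five counted steps. Checked on this step itself: 59.4 kcal/mol from the rule, 59.4 kcal/mol from the calculation, a distance of 0.0 kcal/mol, inside the margin.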